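Two dienes meet the same aldehyde, `[O:2]=[CH:1]Cc1ccoc1`, whose carbonyl carbon C1 carries a methylene link to a furan ring. In `[CH2:5]=[CH:6][CH:8]=[CH2:3]` the terminus C3 bears only hydrogen; in `[CH2:5]=[CH:6]/[CH:8]=[CH:3]/F` the same terminus bears fluorine. The other terminus, C5, is a bare methylene end in both.

The fluoro reaction as drawn is `F/[CH:3]=[CH:8]/[CH:6]=[CH2:5].c1cc(C[CH:1]=[O:2])co1>>F[C@H:3]1[CH:8]=[CH:6][CH2:5][C@@H:1](Cc2ccoc2)[O:2]1`, and the hydrogen reaction is `[CH2:5]=[CH:6][CH:8]=[CH2:3].c1cc(C[CH:1]=[O:2])co1>>c1cc(C[C@@H:1]2[CH2:5][CH:6]=[CH:8][CH2:3][O:2]2)co1`. In each, C5-C1 forms and C3-O2 forms. The product in each is a six-membered ring holding one oxygen. The one change sits on C3, an atom that gains a bond, at the end of the diene that meets oxygen.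

What should fluorine do to the barrier? The forecaster reasoned that fluorine would pull electron density out of the diene. It expected this to weaken the main orbital interaction behind C5-C1. Fluorine lone pairs should repel the oxygen lone pairs along the forming C3-O2. The forecaster concluded that the hydrogen member would have the lower barrier and that a stated gap would separate the two.

Before any energy, the setting, unless another is named: electronic energy, ωB97M-V/def2-TZVP//B3LYP-D3(BJ)/def2-SVP, the gas phase, with a barrier measured from the separated molecules. The blind forecast that the hydrogen member would have the lower barrier does not hold: the barrier in electronic energy above the separated molecules at ωB97M-V/def2-TZVP//B3LYP-D3(BJ)/def2-SVP in the gas phase for the fluoro member, 21.1 kcal/mol, is lower than that for the hydrogen member, 24.7 kcal/mol. Then the size of the gap. The blind forecast of 1.5 kcal/mol for the gap by which the hydrogen member would lie below the other, both barriers taken in electronic energy above the separated molecules at ωB97M-V/def2-TZVP//B3LYP-D3(BJ)/def2-SVP in the gas phase, came out 5.1 kcal/mol too large. In the calculation, the barrier in electronic energy above the separated molecules at ωB97M-V/def2-TZVP//B3LYP-D3(BJ)/def2-SVP in the gas phase of the fluoro member lies 3.6 kcal/mol below that of the hydrogen member.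

What do the two transition states look like? For what comes next, the charges are IAO charges and the bond orders are of Wiberg's kind, in the IAO basis, at B3LYP-D3(BJ)/def2-SVP.

Start with the bond that closes on the substituted carbon. C3-O2 at the transition state of the hydrogen member, 2.03 Å, is shorter than that bond at the transition state of the fluoro member, 2.07 Å. At C3 itself, the charge on C3 at the transition state of the fluoro member, 0.29 e, is more positive than that at the transition state of the hydrogen member, -0.13 e. Its partner O2 has a charge of its own: the charge on O2 at the transition state of the fluoro member, -0.48 e, is more negative than that at the transition state of the hydrogen member, -0.45 e.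

And the other forming bond? The two members are about the same in the C5-C1 distance, the charge on C5 and the charge on C1, all at the transition state.

Which bond of the fluoro member stands further along? At the transition state of the fluoro member, C3-O2 is less advanced than C5-C1. Where does each transition state stand on the path? The transition state of the fluoro member is early, and the transition state of the hydrogen member is central.

Where does the step end? The reaction energy in electronic energy between the separate, relaxed molecules of the two sides at ωB97M-V/def2-TZVP//B3LYP-D3(BJ)/def2-SVP in the gas phase for the hydrogen member, -28.2 kcal/mol, is higher than that for the fluoro member, -35.5 kcal/mol.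

How far does the barrier difference hang on the method? The barrier in electronic energy above the separated molecules at B3LYP-D3(BJ)/def2-SVP in the gas phase for the hydrogen member, 19.2 kcal/mol, is higher than that for the fluoro member, 15.6 kcal/mol.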